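`COCc1cccc[c:1]1-[c:3]1[n:9][o:2][c:8](=O)[o:5]1>>COCc1cccc[c:1]1[N:9]=[C:3]=[O:5].O=[C:8]=[O:2]`

`O=[c:8]1[o:2][n:9][c:3](-[c:1]2ccccc2Cc2ccccc2)[o:5]1>>O=[C:8]=[O:2].c1ccc(Cc2cccc[c:1]2[N:9]=[C:3]=[O:5])cc1`

As drawn, from left to right, either reaction is a loss of carbon dioxide from a dioxazolone to an isocyanate (the Lossen type).

Same in the methoxymethyl member and the benzyl member: a benzene ring whose carbon C1 carries a five-membered dioxazolone ring through C3. Going round that ring from C3, the atoms are N9, O2, C8 and O5, and O5 closes back onto C3. C8 also carries a carbonyl oxygen outside the ring, and that oxygen stays on C8 throughout.

As drawn, one bond forms and three break, and this is the same for both members. C1-N9 forms, and C1-C3 breaks, so C1 ends up bonded to N9 in place of C3. N9-O2 breaks and C8-O5 breaks, which cuts the five-membered ring into two fragments. C3-O5 rises to a double bond, and so does O2-C8.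

The one change is the group on the ring carbon next to C1. In the methoxymethyl member, that group is a methylene bearing a methoxy oxygen. In the benzyl member, it is a methylene bearing a phenyl ring. Either way, the group sits next to a reacting atom, not on one, and none of its own bonds form or break.

Products: carbon dioxide, built from C8, O2 and the carbonyl oxygen, and an aryl isocyanate, with the chain N9, C3, O5 on C1 and the changed group still on its ring carbon.

A gap is called only where it is larger than 1.0 kcal/mol; the geometries come from the gas phase for both media; electronic energy and the level B3LYP-D3(BJ)/def2-SVP hold for every barrier here; the zero of both barriers is the reactant at its lowest located minimum.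

The methoxymethyl member comes to a barrier of 41.5 kcal/mol in the gas phase, the benzyl member to one of 38.3 kcal/mol; the benzyl member's is the lower by 3.2 kcal/mol.

In a conductor-like polarizable continuum model of toluene one finds a barrier of 40.3 kcal/mol for the methoxymethyl member and of 37.7 kcal/mol for the benzyl member; the benzyl member's is the lower by 2.6 kcal/mol.

Between the gas phase and the conductor-like model of toluene the two barriers move by -1.2 kcal/mol (the methoxymethyl member) and -0.6 kcal/mol (the benzyl member); the benzyl member's barrier less the methoxymethyl member's makes a gap of -3.2 kcal/mol before the change and of -2.6 kcal/mol after, a move of 0.6 kcal/mol.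

Across 269 counted pairs of 190 reactions in this class, a single barrier moves by a median of 0.4 kcal/mol, the gap of a pair by a median of 0.2 kcal/mol, signs left aside; eight of ten gaps keep within 0.5 kcal/mol; where the gap is called in the gas phase, in 63 pairs, the order holds in the conductor-like model of toluene in 54, turns in none and is too close to call in 9; the count holds this pair too.

As for a further pair of this class, the estimate of the gap in the conductor-like model of toluene is the gap in the gas phase, to within 0.5 kcal/mol in eight cases of ten; the barriers themselves move at least twice as far: 0.4 kcal/mol in the median against 0.2 kcal/mol; these numbers leave aside how near the continuum model comes to the truth.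

Here the gap moves by 0.6 kcal/mol and so lies beyond the 0.5 kcal/mol that eight of ten keep; and the order stands: the lower barrier is the benzyl member's in the gas phase and in the conductor-like model of toluene.

How often such an estimate holds was counted on some computed cases of the class; for further cases it may hold less often.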